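The question is how high the barrier of the step `Clc1ccc(/[CH:7]=[S+:6]/[O-:5])cc1.N#CC[C:9]#[CH:4]>>N#CC[C:9]1=[CH:4][O:5][S:6][C@@H:7]1c1ccc(Cl)cc1` stands, how long its two forming bonds are at the transition state, and where on the path that transition state lies.

The forecaster could see the structures, the bonds that change, the level and the medium; it could see no number of the calculation. The step drawn here, read from left to right, is a 1,3-dipolar cycloaddition of a sulfine (a thiocarbonyl oxide) to an alkyne. Partner A is `[O-:5]/[S+:6]=[CH:7]/c1ccc(Cl)cc1`, which bears O5, S6 and C7, and partner B is `[CH:4]#[C:9]CC#N`, which bears C4 and C9. In partner A, C7 carries the para-chlorophenyl ring and a hydrogen and is doubly bonded to S6, and S6 bears O5, with a formal positive charge on sulfur and a formal negative charge on oxygen. In partner B, C4 is the terminal carbon of the triple bond and C9 carries the cyanomethyl group. Two bonds form, C7-C9 and O5-C4. The product as drawn holds a five-membered ring of O5, S6, C7, C9 and C4. C7-S6 drops to a single bond, and C9-C4 drops to a double bond.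

The forecaster reasoned that a linear triple bond must bend toward the ring geometry. It reasoned that the triple bond would lose pi stabilisation on the way. It judged that conjugation with the aryl ring would stabilise the sulfine. The forecaster expected a barrier that carried both of these costs. It reasoned that the two carbon centres would have large orbital coefficients and would close in on each other. It thought that the electronegative oxygen would keep its partner at a longer distance, so O5-C4 was expected to stay the longer of the two contacts. It pictured the triple bond as only partly bent. It concluded that the transition state should sit centrally between reactants and product.

The answer begins with the frontier orbitals of the two molecules as they stand. Partner A comes with the HOMO of partner A at -6.3 eV at B3LYP-D3(BJ)/def2-SVP and the LUMO of partner A at -2.8 eV at B3LYP-D3(BJ)/def2-SVP. Partner B comes with the HOMO of partner B at -8.1 eV at B3LYP-D3(BJ)/def2-SVP and the LUMO of partner B at 0.0 eV at B3LYP-D3(BJ)/def2-SVP. The gap from the HOMO of partner B to the LUMO of partner A at B3LYP-D3(BJ)/def2-SVP, 5.3 eV, is smaller than the gap from the HOMO of partner A to the LUMO of partner B at B3LYP-D3(BJ)/def2-SVP, 6.3 eV.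

The height of the barrier is the next question. What follows is free energy (harmonic, 1 atm) at ωB97M-V/def2-TZVP on geometries from B3LYP-D3(BJ)/def2-SVP in the gas phase wherever nothing else is named, with each barrier counted from the complex of the two partners. The calculation gives a 28.7 kcal/mol barrier in free energy (harmonic, 1 atm) above the complex of the two partners at ωB97M-V/def2-TZVP//B3LYP-D3(BJ)/def2-SVP in the gas phase. The blind forecast of 27.0 kcal/mol for the barrier in free energy (harmonic, 1 atm) above the complex of the two partners at ωB97M-V/def2-TZVP//B3LYP-D3(BJ)/def2-SVP in the gas phase was 1.7 kcal/mol too low, which counts as a hit. Over the step as a whole, the computed balance comes to a reaction energy of -41.1 kcal/mol in free energy (harmonic, 1 atm) between the minima at the two ends of the path at ωB97M-V/def2-TZVP//B3LYP-D3(BJ)/def2-SVP in the gas phase.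

Now the geometry of the saddle point. The optimised structure has a C7-C9 distance of 2.29 Å at the transition state, set against a C7-C9 distance of 1.52 Å at the product end of the path. The blind forecast of 2.20 Å for C7-C9 at the transition state was 0.09 Å too short, which counts as a hit. The contact on the oxygen side shows an O5-C4 distance of 2.05 Å, with an O5-C4 distance of 1.35 Å at the product end of the path as its end point. The blind forecast of 2.35 Å for O5-C4 at the transition state was 0.30 Å too long.

How far have the bonds come, and how has the charge moved? By bond order is meant the Wiberg bond order in the IAO basis, by charge the IAO charge, at B3LYP-D3(BJ)/def2-SVP. The calculation sets O5 with a charge of -0.78 e at the reactant end of the path beside O5 with a charge of -0.67 e at the transition state. On the terminal carbon of partner B, the pair is C4 with a charge of -0.19 e at the reactant end of the path and C4 with a charge of -0.10 e at the transition state. Per partner, the computed values are a net charge of -0.01 e on partner A at the transition state and a net charge of 0.01 e on partner B at the transition state. The forming bonds carry a bond order of 0.30 for C7-C9 at the transition state and a bond order of 0.34 for O5-C4. Of the bonds already present in the partners, the structure keeps a bond order of 1.29 for C7-S6, a bond order of 2.48 for C9-C4 and a bond order of 1.14 for O5-S6. C7-C9 has covered 30% of the way to its product bond order, and O5-C4 has covered 29% of the way to its product bond order. The two forming bonds have made 30% of their change in bond order on average, with a synchronicity of 0.98 at the transition state. At the transition state, C7-C9 and O5-C4 are about equally far along. Along the path the bonds change in one stage. On the position along the path, the blind forecast that the transition state would be central does not hold: the transition state is early.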